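In `C/[N+:9]([O-:3])=[CH:8]/c1cccc(Cl)c1.FC(F)(F)OC[C:5]#[CH:6]>>C[N:9]1[O:3][CH:6]=[C:5](COC(F)(F)F)[C@H:8]1c1cccc(Cl)c1`, the left-hand molecule brings O3, N9 and C8 to the reaction: N9 carries a methyl group and a formal positive charge, O3 carries a formal negative charge, and C8 carries a hydrogen and a chlorophenyl ring. The second molecule brings the triple bond C5-C6. C6 is the terminal carbon and keeps its hydrogen, while C5 bears a methylene group, linked through oxygen to a trifluoromethyl group. Two bonds form, C8-C5 and O3-C6. C8-N9 drops to a single bond, and C5-C6 is drawn as a double bond in the product, a ring of five atoms: N9, O3, C6, C5 and C8.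

As drawn, from left to right, this step is a 1,3-dipolar cycloaddition of a nitrone to an alkyne.

How high is the barrier of this step? Which number stands for it once the kind of energy changes, and which once the level changes?

Here the level is ωB97M-V/def2-TZVP//B3LYP-D3(BJ)/def2-SVP in the gas phase, energies are told in electronic energy and a barrier is measured from the separated molecules, save where something else is named. On that convention the calculation finds a 13.0 kcal/mol barrier at ωB97M-V/def2-TZVP//B3LYP-D3(BJ)/def2-SVP in the gas phase, in electronic energy, above the separated molecules. Including zero-point energy, the step has a 13.9 kcal/mol barrier at ωB97M-V/def2-TZVP//B3LYP-D3(BJ)/def2-SVP in the gas phase, in electronic energy with zero-point energy, above the separated molecules. The enthalpy comes next, as a 13.6 kcal/mol barrier at ωB97M-V/def2-TZVP//B3LYP-D3(BJ)/def2-SVP in the gas phase, in enthalpy, above the separated molecules. Free energy with the harmonic treatment brings a 26.6 kcal/mol barrier at ωB97M-V/def2-TZVP//B3LYP-D3(BJ)/def2-SVP in the gas phase, in free energy (harmonic, 1 atm), above the separated molecules. With the low modes treated separately, the step carries a 28.1 kcal/mol barrier at ωB97M-V/def2-TZVP//B3LYP-D3(BJ)/def2-SVP in the gas phase, in free energy (low modes after Grimme, 1 atm), above the separated molecules.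

A standard state is the reference concentration at which each dissolved species is taken to be present when its free energy is stated. On the molar scale, the harmonic treatment yields a 24.7 kcal/mol barrier at ωB97M-V/def2-TZVP//B3LYP-D3(BJ)/def2-SVP in the gas phase, in free energy (harmonic, 1 M), above the separated molecules. The low-mode treatment on that scale yields a 26.2 kcal/mol barrier at ωB97M-V/def2-TZVP//B3LYP-D3(BJ)/def2-SVP in the gas phase, in free energy (low modes after Grimme, 1 M), above the separated molecules.

The level is the other thing to vary. One set of structures, the saddle point and the minima on both sides as optimised at B3LYP-D3(BJ)/def2-SVP, gives a barrier in electronic energy above the separated molecules in the gas phase of 8.7 kcal/mol at B3LYP-D3(BJ)/def2-SVP, 16.8 kcal/mol at B3LYP/6-31G(d), 11.0 kcal/mol at ωB97X-D/def2-SVP, 15.7 kcal/mol at ωB97X-D/def2-TZVP and 13.0 kcal/mol at ωB97M-V/def2-TZVP. Taken one at a time, with B3LYP-D3(BJ)/def2-SVP as the reference, B3LYP/6-31G(d)//B3LYP-D3(BJ)/def2-SVP gives a barrier, counted from the separated molecules, that is 8.1 kcal/mol higher, in electronic energy in the gas phase. In the same comparison, with B3LYP-D3(BJ)/def2-SVP as the reference, ωB97X-D/def2-SVP//B3LYP-D3(BJ)/def2-SVP gives a barrier, counted from the separated molecules, that is 2.3 kcal/mol higher, in electronic energy in the gas phase. Finally, with B3LYP-D3(BJ)/def2-SVP as the reference, ωB97X-D/def2-TZVP//B3LYP-D3(BJ)/def2-SVP gives a barrier, counted from the separated molecules, that is 7.0 kcal/mol higher, in electronic energy in the gas phase.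

From the saddle point the path runs on to the product ring. The step has a -38.7 kcal/mol reaction energy at B3LYP-D3(BJ)/def2-SVP in the gas phase, in electronic energy, between the minima at the two ends of the path. The calculation also gives a -42.4 kcal/mol reaction energy at ωB97M-V/def2-TZVP//B3LYP-D3(BJ)/def2-SVP in the gas phase, in electronic energy, between the minima at the two ends of the path.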